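I look at `C[C:8]1([CH:7](N)[CH:1]=O)C[N:5]1C` and ask what the forecaster thought on seeing it. The forecaster pictured a formyl group moving from carbon to nitrogen as a three-membered nitrogen ring opens. The forecaster reasoned that the lone pair on N5 would reach for the aldehyde carbon C1. It reasoned that C1 should be an electrophile within reach of that nitrogen.

Let me fix the bonds for myself, from the drawing. C8 carries a methyl group and sits in the small ring with N5. C7 carries the amino group and the formyl carbon C1. In the product `C/[C:8](C[N:5](C)[CH:1]=O)=[CH:7]\N` the ring is gone. C1-C7 breaks. N5-C8 breaks. N5-C1 forms. C8-C7 rises to a double bond. The four reacting atoms N5, C8, C7 and C1 make a ring of four atoms at the transition state. Good. That is the frame.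

Now the forecaster's weighing. The forecaster expected a large driving force from the opening of the small ring, from the new amide bond and from an alkene next to the amino group. The forecaster argued that the amino group on C7 would help the bond to C1 let go. Against that, the forecaster judged the four-centred arrangement to be awkward. It reasoned that the nitrogen would have to reach the carbonyl carbon at an angle that its own ring allows. The forecaster assumed positive charge on C8 with only a methyl group and the neighbouring enamine-like relay to support it. From this balance a high barrier was expected. The new bond from nitrogen to C1 should be well formed but long at the saddle point, and the ring bond from nitrogen to C8 should be stretched but not gone. The forecaster weighed driving force against geometry and expected a central transition state.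

Geometry comes next. At the saddle point the calculation gives 1.77 Å for C1-C7 and 1.87 Å for N5-C8 and 1.58 Å for N5-C1 at the transition state. I set the two nitrogen bonds side by side: N5-C8 at the transition state, 1.87 Å, is longer than N5-C1, 1.58 Å.

Next I want bond orders, and I need to know what they mean: the charges are IAO charges and the bond orders are of Wiberg's kind, in the IAO basis, at B3LYP-D3(BJ)/def2-SVP on the data set's geometries. The calculation gives an N5-C1 bond order of 0.77 at the transition state and an N5-C8 bond order of 0.45. For the carbon-carbon bond that is given up it gives a C1-C7 bond order of 0.63, and for its neighbour a C8-C7 bond order of 1.15. On how far each has come: C1-C7 has made 34% of its change in bond order, and N5-C8 has made 54% of its change in bond order. For the new bond, N5-C1 has made 62% of its change in bond order. I compare with the carbon-carbon bond: at the transition state, N5-C1 is further along than C1-C7, and N5-C8 is further along than C1-C7 at the transition state. Over the set, on average the three forming and breaking bonds stand at 50% of their change in bond order at the transition state.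

What about the charge on C8? The calculation gives a charge of 0.15 e on C8 and a charge of -0.18 e on N5.

Now energies. The convention comes with them: the level is B3LYP-D3/TZVP in the gas phase and the energies are given in electronic energy, unless something else is named; a barrier is counted from the reactant as the data set optimised it on its own. The RGD1 data set reports no path followed from this saddle point at a DFT level; it assigned the saddle point to this reaction with a trained classifier; the energies, at B3LYP-D3/TZVP, are the set's own, and the bond orders and charges are ours, at B3LYP-D3(BJ)/def2-SVP on the set's geometries. The data set lists this step in the opposite direction: the side told here as the reactant is the one that it lists as the product, and the barrier told here is counted from the data set's own energies of the saddle point and of that side.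

How high is the climb? The calculation gives a barrier in electronic energy at B3LYP-D3/TZVP in the gas phase (above the reactant as the data set optimised it on its own) that comes to 38.9 kcal/mol. What of the two sides? The calculation gives a reaction energy in electronic energy at B3LYP-D3/TZVP in the gas phase (between the molecules of the two sides, each as the data set optimised it on its own) that comes to -36.1 kcal/mol. For the way back it gives a 75.0 kcal/mol reverse barrier in electronic energy at B3LYP-D3/TZVP in the gas phase (above the product as the data set optimised it on its own).

Now the verdicts, item by item. On the barrier: the blind forecast of 38.0 kcal/mol for the barrier in electronic energy at B3LYP-D3/TZVP in the gas phase (above the reactant as the data set optimised it on its own) lies 0.9 kcal/mol under the calculated value and counts as a hit. On the ring bond: the blind forecast of 1.95 Å for N5-C8 at the transition state is 0.08 Å longer than the calculated value and counts as a hit. On the new bond: the forecast of 1.65 Å for N5-C1 is 0.07 Å longer than the calculated value and counts as a hit. On the look of the saddle point: the blind forecast that the transition state would be central holds: the saddle point is central.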